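Start with what you can read off the drawing, and look at the two reacting atoms in `CC(C)(C)c1ccc([S@H+:9][SiH2-:2])cc1>>CC(C)(C)c1ccc([S:9][SiH3:2])cc1`. S9 carries three partners: a benzene ring, the hydrogen H9 and the silicon Si2. Si2 carries S9 and two hydrogens of its own.

As drawn, from left to right, this step is a shift of a hydrogen from sulfur to silicon in the Lewis adduct of a silylene with a single thiol molecule, the second half of the insertion into the S-H bond, computed in the gas phase.

What charges do you see on the left? S9 bears a formal plus charge and Si2 a formal minus charge, and these two atoms are bonded to each other. On the six-membered ring, a tert-butyl group stands opposite the carbon that holds S9. Which bonds must change? You need two: S9-H9 breaks and Si2-H9 forms, as H9 passes from S9 to Si2. And what do the reacting atoms look like on the right? Both are drawn neutral. S9 has two neighbours, the ring carbon and Si2. Si2 has four neighbours, S9 and three hydrogens, with the former H9 among them.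

Nothing was optimised in a solvent model: the gas-phase geometries are kept, and the energy in such a model is computed on them as they are; the zero of every barrier is the reactant at its lowest located minimum; every barrier here is an electronic energy at B3LYP-D3(BJ)/def2-SVP. This step has a barrier of 12.4 kcal/mol in the gas phase and one of 16.2 kcal/mol in a conductor-like polarizable continuum model of acetonitrile; that makes a shift of +3.8 kcal/mol. Taking the 141 counted steps of the class together, eight of ten shifts lie from +2.8 kcal/mol to +4.6 kcal/mol, around a median of +3.7 kcal/mol; this step belongs to those counted and lies within that span. As for a further step of this class, the barrier in the gas phase plus 3.7 kcal/mol serves as the estimate of the one in the conductor-like model of acetonitrile; the margin that goes with the estimate is 0.9 kcal/mol, the span's greatest distance from the median; the margin is as wide as the shift scatters in the class and says nothing of a model's accuracy. Taking this step as the case, 12.4 kcal/mol plus 3.7 kcal/mol is 16.1 kcal/mol, while the conductor-like model of acetonitrile gives 16.2 kcal/mol, a distance of 0.1 kcal/mol, inside the margin; the barrier in the gas phase, left as it is, lies 3.8 kcal/mol from the value computed in the conductor-like model of acetonitrile.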